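Let us put the step on the board: `CC(=O)[C:7]#[N+:2][S-:6].COC[C:9]#[N:3]>>COC[c:9]1[s:6][n:2][c:7](C(C)=O)[n:3]1`. In the left-hand reactant, C7 carries an acetyl group and sits in a triple bond to N2. N2 carries S6, with the positive formal charge on N2 and the negative one on S6. In the right-hand reactant, C9 carries a methoxymethyl group and sits in a triple bond to N3. Two bonds must form: C7-N3 and S6-C9. The product carries a five-membered ring.

The step drawn here, read from left to right, is a 1,3-dipolar cycloaddition of a nitrile sulfide to a nitrile.

How high is the barrier of this step, and which of the numbers for one saddle point do we call the barrier? We need a convention before we write anything down. What follows is electronic energy at ωB97M-V/def2-TZVP on geometries from B3LYP-D3(BJ)/def2-SVP in the gas phase wherever nothing else is named, with each barrier counted from the separated molecules. Starting from the bare electronic energy, the calculation gives a 4.1 kcal/mol barrier in electronic energy above the separated molecules at ωB97M-V/def2-TZVP//B3LYP-D3(BJ)/def2-SVP in the gas phase.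

Now we bring in the vibrations, one kind of energy at a time. With the zero-point term in the count, we write down a 5.2 kcal/mol barrier in electronic energy with zero-point energy above the separated molecules at ωB97M-V/def2-TZVP//B3LYP-D3(BJ)/def2-SVP in the gas phase. Enthalpy comes next, and the saddle point carries a 4.6 kcal/mol barrier in enthalpy above the separated molecules at ωB97M-V/def2-TZVP//B3LYP-D3(BJ)/def2-SVP in the gas phase. The next entry on the board is an 18.3 kcal/mol barrier in free energy (harmonic, 1 atm) above the separated molecules at ωB97M-V/def2-TZVP//B3LYP-D3(BJ)/def2-SVP in the gas phase.

Grimme's treatment of low modes places the entropy of each vibration between that of a harmonic oscillator and that of a free rotor, closer to the rotor the softer the vibration, while zero-point energy and enthalpy stay harmonic. That treatment brings an 18.8 kcal/mol barrier in free energy (low modes after Grimme, 1 atm) above the separated molecules at ωB97M-V/def2-TZVP//B3LYP-D3(BJ)/def2-SVP in the gas phase. The standard state is the last thing we vary. The harmonic treatment now gives a 16.4 kcal/mol barrier in free energy (harmonic, 1 M) above the separated molecules at ωB97M-V/def2-TZVP//B3LYP-D3(BJ)/def2-SVP in the gas phase. With Grimme's treatment of the low modes, we have a 16.9 kcal/mol barrier in free energy (low modes after Grimme, 1 M) above the separated molecules at ωB97M-V/def2-TZVP//B3LYP-D3(BJ)/def2-SVP in the gas phase.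

Every count up to here starts from the separated molecules. Where else can the count start? The two partners also form a complex, and that gives us a second zero. The same saddle point then poses a 12.5 kcal/mol barrier in electronic energy above the complex of the two partners at ωB97M-V/def2-TZVP//B3LYP-D3(BJ)/def2-SVP in the gas phase. With the low modes treated after Grimme, we write a 14.7 kcal/mol barrier in free energy (low modes after Grimme, 1 atm) above the complex of the two partners at ωB97M-V/def2-TZVP//B3LYP-D3(BJ)/def2-SVP in the gas phase. How far apart do the two zeros lie? Counted from the complex of the two partners the barrier in electronic energy at B3LYP-D3(BJ)/def2-SVP in the gas phase is 9.5 kcal/mol higher than counted from the separated molecules. Keep basis-set superposition in mind: with a double-zeta basis, partners that sit close use each other's basis functions, so the complex and the saddle point both come out a few kcal/mol too low relative to the separated molecules.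

Where does the step lead? The step has a -44.3 kcal/mol reaction energy in electronic energy between the minima at the two ends of the path at B3LYP-D3(BJ)/def2-SVP in the gas phase. The path shows a -52.1 kcal/mol reaction energy in electronic energy between the minima at the two ends of the path at ωB97M-V/def2-TZVP//B3LYP-D3(BJ)/def2-SVP in the gas phase.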